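Exam question: how does the reaction `CCC(=O)C[S:9][O:7][CH2:1][C:2]#[CH:3]>>CCC(=O)C[S@:9]([CH:3]=[C:2]=[CH2:1])=[O:7]` run from one end of its path to the other, and how high is its barrier?

On the left, S9 carries a methylene group that leads to a ketone with an ethyl group on its far side, and S9 is single bonded to O7. O7 sits on the methylene carbon C1, C1 is bonded to C2, and C2 is joined by a triple bond to the terminal carbon C3, which bears one hydrogen. On the right, S9 is bonded to C3, O7 is doubly bound to S9, and C3, C2 and C1 form an allene with C1 as its methylene end. So C3-S9 forms and C1-O7 breaks. Joining C3 to S9 makes the chain S9, O7, C1, C2, C3 a ring of five atoms at the transition state. As drawn, from left to right, this step is a [2,3]-sigmatropic rearrangement of a propargylic sulfenate to an allenyl sulfoxide.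

The forecaster reasoned that a weak sulfur-oxygen single bond would become a strong double bond. It argued that the step should release much energy, so the transition state should lie early. The forecaster assumed that the cyclic array of five atoms would allow a ready passage, and it guessed a figure for the barrier. The forecaster reasoned that the weak C1-O7 bond should stretch readily, so C1-O7 should change before C3-S9. The whole change should run in one stage, with no intermediate.

Unless something else is named, an energy here is an electronic energy at B3LYP-D3(BJ)/def2-SVP in the gas phase, and a barrier is counted from the minimum at the reactant end of the path. By bond order is meant the Wiberg bond order in the IAO basis, by charge the IAO charge.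

The path is best followed through two pairs of atoms, S9 with C3 and C1 with O7. At 3% of the stretch of the path in which the bonds change the electronic energy at B3LYP-D3(BJ)/def2-SVP in the gas phase is 10.9 kcal/mol above the minimum at the reactant end of the path, with C3-S9 at 2.88 Å (bond order 0.04), C1-O7 at 1.47 Å (0.88).

Where does the transition state lie? The transition state lies at 44% of the stretch of the path in which the bonds change. Two barriers belong to this saddle point. The calculation yields a barrier of 24.0 kcal/mol in electronic energy above the minimum at the reactant end of the path at ωB97M-V/def2-TZVP//B3LYP-D3(BJ)/def2-SVP in the gas phase. The path's own barrier is a barrier of 22.5 kcal/mol in electronic energy above the minimum at the reactant end of the path at B3LYP-D3(BJ)/def2-SVP in the gas phase. The blind forecast of 16.0 kcal/mol for the barrier in electronic energy above the minimum at the reactant end of the path at B3LYP-D3(BJ)/def2-SVP in the gas phase came out 6.5 kcal/mol too low. Turning to the position of this saddle point, the blind forecast that the transition state would be early does not hold: judged by how far the bond changes have come at the transition state, 49% on average (under 40% early, over 60% late), the transition state is central; the per cent of the stretch says where it lies on the way, which is another measure.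

Do C1-O7 and C3-S9 change together or one after the other? C1-O7 reaches half of its change at 43% of the stretch of the path in which the bonds change, and C3-S9 reaches half of its change at 47% of that stretch. The blind forecast that C1-O7 would change before C3-S9 along the path stays open: the calculation does not settle it. For the path as a whole, the forecast that the path would run in one stage holds: the path has a single stage.

Past the saddle point, C3-S9 and C1-O7 are again the bonds to read. At 99% of the stretch of the path in which the bonds change the electronic energy at B3LYP-D3(BJ)/def2-SVP in the gas phase is 9.9 kcal/mol above the minimum at the reactant end of the path, with C3-S9 at 1.88 Å (bond order 0.77), C1-O7 at 2.79 Å (0.04). The point at 99% of that stretch is not the path's end: its energy stands 4.5 kcal/mol above the minimum at the product end of the path. The step comes with a 5.4 kcal/mol reaction energy in electronic energy between the minima at the two ends of the path at B3LYP-D3(BJ)/def2-SVP in the gas phase. The def2-SVP basis is too small for the bonds of oxidised sulfur. This step's reaction energy is better taken from ωB97M-V/def2-TZVP, which on the same geometries gives -3.1 kcal/mol. In electronic energy the step is therefore downhill, not uphill.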